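`C=[C:3]=[CH:7][C:1](N)(N)[N:8](C)C`

Four atoms make the ring at the saddle point: N8, C1, C7, C3. I start there. Everything that changes in this step changes among them.

I read the reactant, `C=[C:3]=[CH:7][C:1](N)(N)[N:8](C)C`. C1 carries two amino groups and the dimethylamino nitrogen N8. C1 is also bonded to C7. C7 is doubly bonded to C3, and C3 is doubly bonded onward to a terminal methylene end. That makes C3 the middle carbon of an allene.

Now the product, `C=[C:3]([CH:7]=[C:1](N)N)[N:8](C)C`. N8 sits on C3. C1 keeps its two amino groups. I commit to the bookkeeping. N8-C1 breaks. N8-C3 forms. C3-C7 drops to a single bond. C1-C7 rises to a double bond. The terminal methylene stays doubly bonded to C3. So the dimethylamino group walks from one end of a three-carbon unit to the other, and the double bond shifts the opposite way.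

Next I need a height for this saddle point, and a convention to state it in. Here energies are given in electronic energy at B3LYP-D3(BJ)/def2-SVP in the gas phase, unless something else is named, and a barrier is counted from the minimum at the reactant end of the path. The saddle point and the minima on both sides were optimised at B3LYP-D3(BJ)/def2-SVP. The other levels are single points on those structures.

What is open? How high is the climb at the level that found the geometries? What do the other levels give? How large is each shift?

I take the geometry's own level to begin. For the migration of N8 the computed result is a barrier of 31.0 kcal/mol in electronic energy above the minimum at the reactant end of the path at B3LYP-D3(BJ)/def2-SVP in the gas phase. The end of the path shows a reaction energy in electronic energy between the minima at the two ends of the path at B3LYP-D3(BJ)/def2-SVP in the gas phase that comes to -35.3 kcal/mol.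

Now the same name without its dispersion term. This single point yields a barrier of 31.9 kcal/mol in electronic energy above the minimum at the reactant end of the path at B3LYP/def2-SVP//B3LYP-D3(BJ)/def2-SVP in the gas phase. As for the shift, going from B3LYP-D3(BJ)/def2-SVP to B3LYP/def2-SVP//B3LYP-D3(BJ)/def2-SVP, in electronic energy in the gas phase, moves the barrier, counted from the minimum at the reactant end of the path, by 0.9 kcal/mol, which counts as about the same. Its companion number is a reaction energy in electronic energy between the minima at the two ends of the path at B3LYP/def2-SVP//B3LYP-D3(BJ)/def2-SVP in the gas phase that comes to -35.8 kcal/mol.

One level remains. It has a barrier of 34.7 kcal/mol in electronic energy above the minimum at the reactant end of the path at M06-2X/def2-TZVP//B3LYP-D3(BJ)/def2-SVP in the gas phase. Beside it stands a reaction energy in electronic energy between the minima at the two ends of the path at M06-2X/def2-TZVP//B3LYP-D3(BJ)/def2-SVP in the gas phase that comes to -31.4 kcal/mol. Against the geometry's own level, going from B3LYP-D3(BJ)/def2-SVP to M06-2X/def2-TZVP//B3LYP-D3(BJ)/def2-SVP, in electronic energy in the gas phase, raises the barrier, counted from the minimum at the reactant end of the path, by 3.7 kcal/mol.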